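Which bonds change in this step, and how high is its barrier? In `C/[CH:4]=[CH:8]/[CH:2]=[CH:3]\[C:1](c1ccccn1)=[C:10]=[O:9]>>C[C@@H:4]1[CH:8]=[CH:2][CH:3]=[C:1](c2ccccn2)[C:10]1=[O:9]`, a pyridine ring, attached through the carbon next to its nitrogen, sits on C1, and a methyl group sits on C4. As drawn, from left to right, this step is a six-electron ring closure of a dienylketene to a cyclohexa-2,4-dienone. The reactant is an open chain of carbons. C4 and C8 share a double bond, C2 and C3 share a second one, and a single bond joins C8 to C2. A single bond joins C3 to C1, and C1 opens the ketene unit: it is double-bonded to C10, and C10 is double-bonded to O9. C4, C8, C2 and C3 each bear one hydrogen. C1 bears none, and its three neighbours are C3, C10 and the pyridine ring. C10 bears only C1 and O9. The two ends of the chain are C4, with its methyl group and hydrogen, and C10, with its oxygen. C10-C4 forms, and it is the one new bond; no bond breaks as drawn. C8-C4 drops to a single bond. C3-C2 drops to a single bond, and C10-C1 drops to a single bond. C2-C8 rises to a double bond, and C1-C3 rises to a double bond. C10-O9 is drawn double on both sides. The product has a new six-membered ring of C4, C8, C2, C3, C1 and C10. In it C4 bears the methyl group and one hydrogen and is a stereocentre, C1 carries the pyridine ring on a ring double bond, and C10 is a ketone carbon between C1 and C4. Counted from the reactant at its lowest located minimum: electronic energies, gas phase, geometries from B3LYP-D3(BJ)/def2-SVP throughout. Between B3LYP-D3(BJ)/def2-SVP and ωB97M-V/def2-TZVP this step's barrier moves by +3.8 kcal/mol: from 8.6 kcal/mol to 12.4 kcal/mol. That move has a median of +2.8 kcal/mol in its class (83 steps computed alike) and runs from +2.2 kcal/mol to +3.4 kcal/mol in eight of ten: this step lies over the upper end of that span. The barrier at B3LYP-D3(BJ)/def2-SVP with the class's median added came within 0.6 kcal/mol of the barrier at ωB97M-V/def2-TZVP in eight of ten or more of these steps: allow for as much on a next step of the class. This step's own sum, 11.4 kcal/mol, misses its barrier at ωB97M-V/def2-TZVP by 1.0 kcal/mol: more than the allowance; taken as it is, the barrier at B3LYP-D3(BJ)/def2-SVP misses that at ωB97M-V/def2-TZVP by 3.8 kcal/mol; this step is one of the 83 steps counted.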